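`c1ccc(O[C:9]([CH:5]=[C:6]=[O:3])=[O:2])cc1.C[CH:10]=[O:4]>>C[C@@H:10]1[O:2][C:9](Oc2ccccc2)=[CH:5][C:6](=[O:3])[O:4]1`

`C1CC([C:9]([CH:5]=[C:6]=[O:3])=[O:2])C1.C[CH:10]=[O:4]>>C[C@H:10]1[O:2][C:9](C2CCC2)=[CH:5][C:6](=[O:3])[O:4]1`

The pair shown is made of two reactions of a single class: from left to right as drawn, a [4+2] cycloaddition of an alpha-oxoketene with a carbonyl compound to a 1,3-dioxin-4-one each time.

Both members take the same partner, acetaldehyde, whose carbonyl group is C10 and O4, and both start from a chain of C9, C5 and C6, with O2 as a carbonyl oxygen on C9 and O3 as the ketene oxygen on C6. On the left-hand side, each member has two separate molecules: the phenoxy member has the alpha-oxoketene that carries a phenoxy group, the cyclobutyl member the alpha-oxoketene that carries a cyclobutyl group, each beside acetaldehyde. On the right-hand side, each member has a single molecule built on a six-membered ring with two ring oxygens. Read round that ring, the atoms run O2, C9, C5, C6, O4, C10. Two bonds form, O2-C10 and C6-O4, and neither exists on the left-hand side. No connection between two labelled atoms is gone as drawn. O2-C9 drops to a single bond, as do C5-C6 and C10-O4, and C9-C5 rises to a double bond. The one group that differs is the substituent on C9: phenoxy, attached through its oxygen, in the phenoxy member; the four-membered carbon ring, attached through a ring carbon, in the cyclobutyl member. On both sides of each reaction this group sits directly on C9, an atom whose bonds change, and next to O2 and C5.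

Right-hand side less left-hand side, taken between the separate, relaxed molecules of the two sides: that is either member's reaction energy; a difference of 1.0 kcal/mol or less is too close to call; above that, the lower reaction energy is the more negative or less positive one; reactants and products keep the structures optimised at B3LYP-D3(BJ)/def2-SVP, at whichever level their energy is computed; the reaction energies compared are electronic ones, for the gas phase.

The reaction energies at M06-2X/def2-TZVP are -22.8 kcal/mol (the phenoxy member) and -34.1 kcal/mol (the cyclobutyl member); the difference comes to 11.3 kcal/mol, and the lower value belongs to the cyclobutyl member.

The phenoxy member's reaction energy at ωB97M-V/def2-TZVP amounts to -21.1 kcal/mol, the cyclobutyl member's to -32.5 kcal/mol; the two differ by 11.4 kcal/mol, with the cyclobutyl member the lower.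

The difference, the cyclobutyl member's reaction energy less the phenoxy member's, is what a formal exchange would cost or give: the cyclobutyl member's reaction forwards together with the phenoxy member's backwards.

On going from M06-2X/def2-TZVP to ωB97M-V/def2-TZVP the reaction energy of the phenoxy member shifts by +1.7 kcal/mol, the one of the cyclobutyl member by +1.6 kcal/mol; the difference was -11.3 kcal/mol and becomes -11.4 kcal/mol: a change of 0.1 kcal/mol.

For 824 pairs from 468 reactions of the class, a pair's difference changes by a median of 0.3 kcal/mol, against 1.9 kcal/mol for a reaction energy alone, both as sizes; in eight pairs out of ten the change is 0.5 kcal/mol or less; a lower member can be named at M06-2X/def2-TZVP in 567 pairs: at ωB97M-V/def2-TZVP the same member is lower in 527, the other in none, and the call is too close in 40; that count includes this pair.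

If a further pair from the class is to be judged, the difference at M06-2X/def2-TZVP is kept as the estimate at ωB97M-V/def2-TZVP, with 0.5 kcal/mol either way covering eight cases out of ten; the lower member stays the lower in 527 of 567 pairs that can be ranked; single reaction energies are shifted at least twice as much, 1.9 kcal/mol against 0.3 kcal/mol in the median; whether either level is right in itself, these counts do not say.

In this pair the difference changes by 0.1 kcal/mol, within the rule's 0.5 kcal/mol; the ranking is the same both times: the cyclobutyl member lies lower at M06-2X/def2-TZVP and at ωB97M-V/def2-TZVP.

How often such an estimate holds was counted on some computed cases of the class; for further cases it may hold less often.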